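Here on the board we have `C[C:5]1(C)O[C:10]1(O)[OH:7].[CH2:8]=[CH2:1]>>C[C:5](C)(O[C:10](O)=[O:7])[CH2:1][CH3:8]`, the first reaction, and beside it `C[C:3](=O)[OH:2].N[C:6](N)=[N:12]O>>C[C:3](=O)[N:12](O)[C:6](N)(N)[OH:2]`, the second reaction. Between the ring diol that takes up ethene and the acetic acid that adds across hydroxyguanidine, which barrier stands higher, and does the gap between them stay the same from electronic energy to free energy?

We start with the first reaction and read its left side. The ring diol `C[C:5]1(C)O[C:10]1(O)[OH:7]` is built on a ring of three atoms, one oxygen and two carbons. Those carbons are C5 and C10. C5 bears two methyl groups. C10 bears two hydroxyl groups, and the notation names one of them: its oxygen is O7 and its hydrogen is H7. The ring oxygen carries no label, and neither does the other hydroxyl group. Beside the ring diol stands ethene, `[CH2:8]=[CH2:1]`, a double bond C1-C8 between two methylene ends.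

Now we walk through what changes. C5-C10 breaks, and with it the ring opens. C5-C1 forms, so C5 holds the ethene carbon C1 in place of C10. O7-H7 breaks and C8-H7 forms, so H7 comes to rest on the other ethene carbon. C10-O7 rises to a double bond, and C1-C8 drops to a single bond. All of that lies in the same step, and the reacting atoms form a ring of six atoms at the transition state: C5, C1, C8, H7, O7 and C10.

What stands at the end is `[CH3:8][CH2:1][C:5](C)(C)O[C:10](=[O:7])O`, a monoester of carbonic acid. C5 carries two methyl groups, an ethyl group built from C1 and C8, and the former ring oxygen, now a plain ester oxygen. C10 carries the carbonyl oxygen O7, the hydroxyl group that stayed, and that same ester oxygen. The three-membered ring has gone, and a carbonyl group stands where a diol carbon stood.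

Now the second reaction. Acetic acid, `C[C:3](=O)[OH:2]`, is a methyl group on the carboxyl carbon C3, and C3 holds a carbonyl oxygen and the hydroxyl oxygen O2. Hydroxyguanidine, `N[C:6](N)=[N:12]O`, has C6 bearing two amino groups and a double bond to N12, and N12 carries a hydroxyl group of its own. C3-O2 breaks and C3-N12 forms: the acetyl group passes from O2 to N12. O2-C6 forms, and C6-N12 drops to a single bond. The reacting atoms form a ring of four atoms at the transition state: C3, O2, C6 and N12.

What stands at the end is `C[C:3](=O)[N:12](O)[C:6](N)(N)[OH:2]`. N12 carries the acetyl group, its own hydroxyl group and C6. C6 carries two amino groups, N12 and the hydroxyl oxygen O2, four single bonds in all. The carbonyl group of the acid stays on C3.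

We lay the drawings next to each other. In the first reaction one new bond joins carbon to carbon and the other joins carbon to hydrogen; in the second reaction one joins carbon to nitrogen and the other joins carbon to oxygen. The first reaction opens a ring, breaks two bonds and leaves a new carbonyl group; the second reaction breaks one bond and leaves its carbonyl group where it was. Each reaction also hands a group across: a hydrogen from oxygen to carbon in the first reaction, a hydroxyl group from carbon to carbon in the second reaction. Side by side on the board, in the first reaction a hydrogen is among the atoms whose bonds form or break, in the second reaction none is; both start from two molecules and end as one; the two are paired because their electronic barriers lie within 5.0 kcal/mol, their heavy atoms within three, they share no molecule and are not of one class.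

All barriers here stand at ωB97M-V/def2-TZVP on geometries from B3LYP-D3(BJ)/def2-SVP in the gas phase; each barrier is counted from the separated molecules. A frequency calculation at B3LYP-D3(BJ)/def2-SVP gives the zero-point and thermal terms; the temperature is 298.15 K.

The barrier of the first reaction, kind by kind, in kcal/mol: 43.2 (electronic energy), 42.2 (with zero-point energy), 41.0 (enthalpy), 53.8 (free energy, harmonic, 1 atm), 52.0 (free energy, low modes after Grimme, 1 M).

From electronic energy to free energy, the second reaction's barrier in kcal/mol reads 38.5 (electronic energy), 38.8 (zero-point energy added), 37.8 (enthalpy), 52.4 (free energy, harmonic, 1 atm), 50.5 (free energy, low modes after Grimme, 1 M).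

At 298.15 K a move of the standard state from 1 atm to 1 M takes 1.9 kcal/mol (RT ln 24.46) off both free-energy barriers: two molecules become one saddle point in each reaction. What is left of the last step once the standard state is set aside, +0.1 in the first reaction and 0.0 kcal/mol in the second, is the low modes' treatment after Grimme.

The first reaction's barrier is the higher in both: by 4.7 kcal/mol in electronic energy and by 1.5 kcal/mol in free energy (low modes after Grimme, 1 M), a gap narrower by 3.2 kcal/mol. Zero-point energy changes the first reaction's barrier less the second's by -1.3, the step to enthalpy by -0.2, the step to free energy by -1.8 and the last step by +0.1 kcal/mol; a plus raises the first reaction's barrier against the second's. The largest of the four parts is that of the step to free energy; among pairs of this kind (a hydrogen at the changing bonds in one reaction alone; both from two molecules to one) chosen as this one is, computed alike, in which one step leads at all, it is that step in 42 of every 100. Going from enthalpy to free energy (harmonic, 1 atm) moves the second reaction's barrier by +14.6 and the first reaction's by +12.8 kcal/mol: the second reaction's step is the higher by 1.8 kcal/mol. The first reaction: translation +10.5, rotation +4.3, vibrations -2.0 kcal/mol: together the step of +12.8 kcal/mol from enthalpy to free energy (harmonic, 1 atm). Of the second reaction's step of +14.6 kcal/mol from enthalpy to free energy (harmonic, 1 atm), translation gives +10.9, rotation +6.1, the vibrations -2.4 kcal/mol. The gap between the two steps comes from the motion of whole molecules (translation and rotation), 2.2 kcal/mol; 0.4 kcal/mol of it is taken back by the vibrations; in 82 of 100 pairs of this kind in which this step leads the larger of the two differences comes from the motion of whole molecules. In this pair, as in 67 of 100 of its kind, the lower zero-point step is that of the reaction with a hydrogen among the atoms whose bonds form or break; here every pair of the kind is counted, whichever step leads, and only the two zero-point steps are compared.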